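`CC[C:8]#[N+:4][O-:7].C[C:2]#[C:3]Br>>CC[c:8]1[n:4][o:7][c:3](Br)[c:2]1C`

`Clc1ccccc1[C:8]#[N+:4][O-:7].C[C:2]#[C:3]Br>>C[c:2]1[c:8](-c2ccccc2Cl)[n:4][o:7][c:3]1Br`

One class holds both reactions shown: taken from left to right as drawn, either one is a 1,3-dipolar cycloaddition of a nitrile oxide to an alkyne.

The ethyl member and the 2-chlorophenyl member share one reactant on the left-hand side: an alkyne whose triple bond C2-C3 carries a methyl group on C2 and a bromine atom on C3. Beside it stands a nitrile oxide with the chain C8, N4, O7, in which C8 is triply bonded to N4, N4 bears a formal positive charge and O7 a formal negative charge. The right-hand side of each reaction is one molecule, a five-membered ring made up of C8, N4, O7, C3 and C2. Two new bonds close this ring: C8-C2 forms and O7-C3 forms. The triple bond C8-N4 drops to a double bond, and the triple bond C2-C3 drops to a double bond. The formal charges on N4 and O7 are gone. The one group that is changed stands on C8: an ethyl group in the ethyl member, a 2-chlorophenyl group in the 2-chlorophenyl member. On the left-hand side it sits on the carbon end of the nitrile oxide. On the right-hand side it sits on the ring atom C8, between N4 and C2. On both sides it is therefore attached directly to an atom whose bonds change, while the chlorine of the 2-chlorophenyl group lies further off, on the ring carbon next to the one bonded to C8.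

Which member has the lower, that is the more negative, reaction energy is said only for differences above 1.0 kcal/mol; neither the kind of energy nor the medium changes: each number is an electronic reaction energy in the gas phase; at neither level is a structure relaxed again: reactants and products stand as optimised at B3LYP-D3(BJ)/def2-SVP; one definition serves both members: right-hand side less left-hand side, taken between the separate, relaxed molecules of the two sides. The ethyl member's reaction energy at B3LYP/def2-SVP amounts to -74.6 kcal/mol, the 2-chlorophenyl member's to -71.2 kcal/mol, so that the ethyl member lies 3.4 kcal/mol lower. At B3LYP-D3(BJ)/def2-SVP, -81.5 kcal/mol is computed as the reaction energy of the ethyl member, -79.7 kcal/mol as that of the 2-chlorophenyl member; the ethyl member's reaction energy is the lower of the two, by 1.8 kcal/mol. Run the 2-chlorophenyl member's reaction forwards and the ethyl member's backwards, on paper: the energy of that exchange is the 2-chlorophenyl member's reaction energy less the ethyl member's. Putting B3LYP-D3(BJ)/def2-SVP in place of B3LYP/def2-SVP shifts the ethyl member's reaction energy by -6.9 kcal/mol and the 2-chlorophenyl member's by -8.5 kcal/mol; with its sign, the difference is +3.4 kcal/mol before and +1.8 kcal/mol after the change, 1.6 kcal/mol apart. For this class the count runs over 245 pairs, which draw on 172 reactions: signs aside, the median is 6.4 kcal/mol for a reaction energy's shift and 0.4 kcal/mol for a difference's change, and 0.9 kcal/mol bounds the change in eight pairs out of ten; a lower member is named at B3LYP/def2-SVP in 162 pairs; at B3LYP-D3(BJ)/def2-SVP that member stays lower in 144, gives way in none, and the call is too close in 18; this pair was itself counted for the class. In the case of one more pair from this class, the difference at B3LYP/def2-SVP serves as the estimate at B3LYP-D3(BJ)/def2-SVP, to within 0.9 kcal/mol eight times out of ten; the ranking is kept in 144 of 162 ranked pairs; for a single reaction energy the median shift is 6.4 kcal/mol: at least twice a difference's 0.4 kcal/mol; agreement between the two settings is counted; the accuracy of either level is a separate matter. This pair: a change of 1.6 kcal/mol in the difference, outside the 0.9 kcal/mol that covers eight pairs in ten; the ethyl member stays the lower member, at B3LYP/def2-SVP and at B3LYP-D3(BJ)/def2-SVP.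

How often such an estimate holds was counted on some computed cases of the class; for further cases it may hold less often.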